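How high is the barrier for this gold step? Here is the step: `[Au+:5]<-1(<-[C:7]2N(C)C(C)=C(C)N2C)<-[C:1](c2cc(-c3ccccc3)cc(NC(=[O:3])C3CCOCC3)c2[NH2:4])#[C:6]1C>>[Au:5]([C:1]1c2cc(cc(NC(=[O:3])C3CCOCC3)c2[NH2+:4][C:6]=1C)-c1ccccc1)<-[C:7]1N(C)C(=C(N1C)C)C`. What happens here is the closure of a five-membered ring by a neighbouring heteroatom on a gold-bound alkyne. Au5 holds the alkyne side-on through C1 and C6, and takes electrons from C7 as well. A neural network potential named OrbMol v2 yielded both geometries and energies. The ligands on Au5 at the start include a tetramethyl imidazolylidene carbene. C1 carries a benzene ring and C6 a methyl group. On that benzene ring the amino nitrogen N4 sits on the carbon next to the alkyne, an amide sits on the following carbon, and a phenyl group sits further round. The amide carries carbonyl oxygen O3 and ends in a six-membered ring with one ring oxygen. In the drawing C6-N4 forms, and Au5-C6 breaks. The end form keeps Au5 on C1 and H4 on N4, and its new ring is fused to the benzene ring. The system is a cation with one charge, computed without a counterion.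

How far has N4 come by the top? C6-N4 is 2.37 Å at the top and 1.50 Å at the finish. Does Au5 let go of C6 early or late? Au5-C6 moves from 2.25 Å at the outset to 2.63 Å at the top and to 3.05 Å at the finish. What happens to the other alkyne carbon and to the bond between the two? At the outset Au5-C1 is 2.29 Å, at the top 2.09 Å, at the finish 2.05 Å. At the top C1-C6 comes to 1.25 Å; it is 1.23 Å at the outset and 1.34 Å at the finish. How do the angles at the metal and at C1 open up? The angle Au5-C1-C6 reads 101° at the top, against 73° at the outset and 127° at the finish. The angle C7-Au5-C1 is 176° at the top and 180° at the finish. Does H4 stay near O3 throughout? The distance H4···O3 comes to 1.9 Å at the top, against 2.0 Å at the outset and 1.8 Å at the finish.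

OrbMol v2 aims to copy ωB97M-V/def2-TZVPD; a small network trained at that level on like steps corrected its electronic energies. The electronic energies hold no zero-point energy. Gas-phase electronic energy is meant, measured from the starting form. The step has to pass an activation barrier of 15.1 kcal/mol. One starting conformer lies behind the barrier. The step ends 12.2 kcal/mol below its start. The end form faces a barrier of 27.3 kcal/mol for the way back.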